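`CC[C:9]#[N+:8][O-:6].FC(F)(F)[C:1]#[N:2]`

The ring of atoms in which the bonds change has five members at the saddle point: C9, N8, O6, C1 and N2. Written out for later: `CC[C:9]#[N+:8][O-:6].FC(F)(F)[C:1]#[N:2]>>CC[c:9]1[n:8][o:6][c:1](C(F)(F)F)[n:2]1`. As drawn, from left to right, this step is a 1,3-dipolar cycloaddition of a nitrile oxide to a cyano group.

Reading the left side: in `CC[C:9]#[N+:8][O-:6]` the ethyl group stands on C9, C9 is triple-bonded to N8, N8 carries the formal positive charge and O6 the formal negative one. In `[N:2]#[C:1]C(F)(F)F` the trifluoromethyl group stands on C1, which is triple-bonded to N2. On the right, C9-N2 forms and O6-C1 forms, and those two new bonds close the product's ring, with the ethyl group still on C9 and the trifluoromethyl group still on C1. C9-N8 and N2-C1, both drawn triple on the left, are ring bonds on the right.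

The saddle point and the minima on both sides were optimised at B3LYP-D3(BJ)/def2-SVP, and every other level in these notes is a single point on those geometries. The level is B3LYP-D3(BJ)/def2-SVP in the gas phase, the energies are given in electronic energy and a barrier is counted from the separated molecules, unless something else is named. Open questions for this saddle point: what does going to M06-2X/def2-TZVP do to the barrier? What does going to ωB97M-V/def2-TZVP do to it? How high is the barrier at each of the three levels, and what does the reaction energy come to?

Shifts go first, in the order of the questions. From B3LYP-D3(BJ)/def2-SVP to M06-2X/def2-TZVP//B3LYP-D3(BJ)/def2-SVP the barrier, counted from the separated molecules, rises by 5.1 kcal/mol; both barriers are in electronic energy in the gas phase. The other single point goes on its own line: from B3LYP-D3(BJ)/def2-SVP to ωB97M-V/def2-TZVP//B3LYP-D3(BJ)/def2-SVP the barrier, counted from the separated molecules, rises by 2.3 kcal/mol; both barriers are in electronic energy in the gas phase.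

Now the height itself. In the calculation, on the geometries optimised at B3LYP-D3(BJ)/def2-SVP, the saddle point's and those of the minima on both sides, the barrier in electronic energy above the separated molecules in the gas phase comes to 6.2 kcal/mol at B3LYP-D3(BJ)/def2-SVP, 11.3 kcal/mol at M06-2X/def2-TZVP and 8.5 kcal/mol at ωB97M-V/def2-TZVP.

Then the far end of the step, the product `CCc1noc(C(F)(F)F)n1` against the two reactants. The calculation gives a -59.8 kcal/mol reaction energy between the separate, relaxed molecules of the two sides, in electronic energy at B3LYP-D3(BJ)/def2-SVP in the gas phase. Next comes a -60.6 kcal/mol reaction energy between the separate, relaxed molecules of the two sides, in electronic energy at M06-2X/def2-TZVP//B3LYP-D3(BJ)/def2-SVP in the gas phase. The final entry in these notes is a -64.3 kcal/mol reaction energy between the separate, relaxed molecules of the two sides, in electronic energy at ωB97M-V/def2-TZVP//B3LYP-D3(BJ)/def2-SVP in the gas phase.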